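In `CN(C)C(=O)[C:9]([CH:2]=[CH2:1])=[CH2:4].FC[CH:3]=[O:8]>>CN(C)C(=O)[C:9]1=[CH:2][CH2:1][O:8][C@@H:3](CF)[CH2:4]1`, two bonds have to be made: C4-C3 and C1-O8. C3-O8 drops to a single bond. C4-C9 drops to a single bond, C2-C1 drops to a single bond, and C9-C2 rises to a double bond. As drawn, from left to right, this step is a hetero-Diels-Alder reaction of a diene with a heterodienophile. C4 and C1 are the two ends of the diene `[CH2:1]=[CH:2][C:9](=[CH2:4])C(=O)N(C)C`, which carries the dimethylamide group on C9. They bond to the two atoms of the carbonyl group of `[O:8]=[CH:3]CF`, C4 to C3 and C1 to O8, and C3 keeps its fluoromethyl group. In the product, C4, C9, C2, C1, O8 and C3 make up a six-membered ring with the double bond C9-C2 inside it.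

At the saddle point the reacting atoms form a ring of six atoms, and its shape is exo. The saddle point and the minima on both sides were optimised at B3LYP-D3(BJ)/def2-SVP; every other level is a single point on those geometries. How high does this saddle point lie, and how far does that number differ from level to level? What reaction energy belongs to the step? The level is B3LYP-D3(BJ)/def2-SVP in the gas phase, the energies are given in electronic energy and a barrier is counted from the separated molecules, unless something else is named.

Take M06-2X/6-31G(d). With B3LYP-D3(BJ)/def2-SVP as the reference, M06-2X/6-31G(d)//B3LYP-D3(BJ)/def2-SVP gives a barrier, counted from the separated molecules, that is 2.4 kcal/mol higher, in electronic energy in the gas phase. The same question goes to PBE0-D3(BJ)/def2-TZVP. With B3LYP-D3(BJ)/def2-SVP as the reference, PBE0-D3(BJ)/def2-TZVP//B3LYP-D3(BJ)/def2-SVP gives a barrier, counted from the separated molecules, that is 2.0 kcal/mol higher, in electronic energy in the gas phase.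

With the shifts in place, the barriers themselves can stand side by side. On the geometries optimised at B3LYP-D3(BJ)/def2-SVP, the saddle point's and those of the minima on both sides, the barrier in electronic energy above the separated molecules in the gas phase comes to 15.4 kcal/mol at B3LYP-D3(BJ)/def2-SVP, 17.8 kcal/mol at M06-2X/6-31G(d) and 17.4 kcal/mol at PBE0-D3(BJ)/def2-TZVP.

The other end of the path is the product `CN(C)C(=O)C1=CCO[C@@H](CF)C1`, with its ring closed. Over the whole step the calculation finds a reaction energy that comes to -32.9 kcal/mol in electronic energy between the separate, relaxed molecules of the two sides at B3LYP-D3(BJ)/def2-SVP in the gas phase. Beside it stands a reaction energy that comes to -38.5 kcal/mol in electronic energy between the separate, relaxed molecules of the two sides at M06-2X/6-31G(d)//B3LYP-D3(BJ)/def2-SVP in the gas phase, and the third value is a reaction energy that comes to -33.6 kcal/mol in electronic energy between the separate, relaxed molecules of the two sides at PBE0-D3(BJ)/def2-TZVP//B3LYP-D3(BJ)/def2-SVP in the gas phase.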